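What the forecaster could see was the drawn structures, the bonds that change, the level and the medium; what it could not see was any number from the calculation. The step as drawn is `CC(C)(C)C(=O)[N:8]=[S@@:5](C)[CH2:1][CH:3]=[CH2:7]>>CC(C)(C)C(=O)[N:8]([CH2:7][CH:3]=[CH2:1])[S:5]C`. As drawn, from left to right, this step is a [2,3] rearrangement of an allyl sulfilimine to an N-allyl sulfenamide.

Reading the drawing the way I would read any substrate, I start at sulfur. S5 carries a methyl group, the allyl chain through C1, and a double bond to N8. N8 in turn carries an acyl group, a carbonyl with a tert-butyl group on it. The allyl chain runs from C1 through C3 to the terminal carbon C7, and C3 and C7 share the double bond. In the product the chain hangs from nitrogen by C7, sulfur keeps its methyl group and stays on N8, and the double bond lies between C1 and C3. So C7-N8 forms and C1-S5 breaks, C3-C1 rises to a double bond, and C7-C3 drops to a single bond.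

The forecaster reasoned that the acyl group would draw the nitrogen lone pair into the carbonyl, and that this should make N8 a softer partner for C7 and push the barrier up. The forecaster argued that the driving force should be large, because a charge-separated sulfur-nitrogen link in the reactant would give way to an ordinary single bond and a strong carbon-nitrogen bond would replace a weaker carbon-sulfur bond. It expected the driving force to outweigh the effect of the acyl group and keep the barrier down, and it guessed a single figure for the climb. The forecaster expected an early transition state because the step should run strongly downhill, and that state would look more like the reactant than the product. The forecaster pictured C1-S5 as stretched past a normal carbon-sulfur single bond but still in place, and it pictured C7-N8 as still long, with the allyl end approaching nitrogen only loosely. It guessed a length for each of these two bonds.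

Now to the calculation. It locates a transition state with a single imaginary frequency of 256i cm-1. The path has a single stage. Of the stretching of the two forming and breaking bonds in the imaginary mode, C7-N8 makes up 71%, and of the stretching of the two forming and breaking bonds in the imaginary mode, C1-S5 makes up 29%.

The bond to sulfur is the one I would check to begin with. The computed path has C1-S5 measuring 1.89 Å at the reactant end of the path, and then C1-S5 measuring 2.47 Å at the transition state. The forecast of 2.35 Å for C1-S5 is 0.12 Å shorter than the calculated value and counts as a hit.

For the new bond on nitrogen the calculation sets C7-N8 measuring 1.47 Å at the product end of the path against C7-N8 measuring 2.26 Å at the transition state. The forecast of 2.25 Å for C7-N8 is 0.01 Å shorter than the calculated value and counts as a hit.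

Lengths of two different bonds are hard to compare by eye, so how far has each one come? The charges are IAO charges and the bond orders are of Wiberg's kind, in the IAO basis, at B3LYP-D3(BJ)/def2-SVP. The forming bond shows a bond order of 0.30 for C7-N8 at the transition state, and the breaking bond shows a bond order of 0.36 for C1-S5. C7-N8 stands at 30% of its change in bond order, and C1-S5 stands at 57% of its change in bond order. The two forming and breaking bonds have made 44% of their change in bond order on average. The blind forecast that the transition state would be early does not hold: the transition state is central.

On the sequence of events, at the transition state, C7-N8 is less advanced than C1-S5, and along the path C1-S5 changes before C7-N8. For the pair of bonds the calculation reports a synchronicity of 0.70 at the transition state.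

What about the allyl chain itself, where the double bond has to move? Its two carbon-carbon links show a bond order of 1.47 for C3-C1 at the transition state and a bond order of 1.49 for C7-C3.

Sulfur and nitrogen stay bonded to each other through the whole step, and their charges are the next thing to read. Sulfur has 0.85 e on S5 at the reactant end of the path, then 0.54 e on S5 at the transition state. Nitrogen has -0.68 e on N8 at the reactant end of the path, then -0.54 e on N8 at the transition state.

That leaves the energy, which is what a chemist planning this step asks about. The level is ωB97M-V/def2-TZVP//B3LYP-D3(BJ)/def2-SVP in the gas phase and the energies are given in electronic energy, unless something else is named; a barrier is counted from the minimum at the reactant end of the path. For the whole rearrangement the calculation gives a reaction energy in electronic energy between the minima at the two ends of the path at ωB97M-V/def2-TZVP//B3LYP-D3(BJ)/def2-SVP in the gas phase that comes to -15.0 kcal/mol. The climb comes out as a barrier in electronic energy above the minimum at the reactant end of the path at ωB97M-V/def2-TZVP//B3LYP-D3(BJ)/def2-SVP in the gas phase that comes to 24.3 kcal/mol. The blind forecast of 17.0 kcal/mol for the barrier in electronic energy above the minimum at the reactant end of the path at ωB97M-V/def2-TZVP//B3LYP-D3(BJ)/def2-SVP in the gas phase lies 7.3 kcal/mol under the calculated value.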